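`[H]/[N:7]=[C:3](\N)[N:9]1O[CH2:6]1`

Notes to self on the bonds that have to change. C6-N7 forms and C6-N9 breaks; these are the two changes that the drawn structures show outright. Alongside them the double bond moves: C3-N7 drops to a single bond, and N9-C3 rises to a double bond. The whole labelled step is `[H]/[N:7]=[C:3](\N)[N:9]1O[CH2:6]1>>N[C:3]1=[N:9]O[CH2:6][NH:7]1`.

Reading the reactant `[H]/[N:7]=[C:3](\N)[N:9]1O[CH2:6]1`: N9 sits in a three-membered ring with an oxygen and the methylene carbon C6. N9 also carries C3 outside that ring. C3 bears an amino group and is doubly bonded to N7, which holds one hydrogen. In the product `N[C:3]1=[N:9]O[CH2:6][NH:7]1` the methylene carbon is bonded to N7 and is still bonded to the oxygen, and the oxygen is still bonded to N9. The small ring is gone and a five-membered ring stands in its place, built from C3, N9, the oxygen, C6 and N7. The amino group on C3 stays where it was and takes no part.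

So C6 is handed from one nitrogen to the other, with C3 as the bridge between them. At the saddle point the reacting atoms C6, N7, C3 and N9 form a ring of four atoms.

Bookkeeping on how the energies were obtained: the saddle point and the minima on both sides of it were optimised at B3LYP-D3(BJ)/def2-SVP, and every other level is a single point on those geometries. For the conventions, barriers are counted from the minimum at the reactant end of the path; unless something else is named they are given in electronic energy, in the gas phase, at B3LYP-D3(BJ)/def2-SVP.

Questions to keep open while reading on. How high is the barrier for handing C6 across? How does the number differ among the four levels applied to this saddle point? What does the energy between the two end minima come to at each of them?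

Shifts before absolute values, taking the levels by name. Keeping the small basis set, going from B3LYP-D3(BJ)/def2-SVP to B3LYP/def2-SVP//B3LYP-D3(BJ)/def2-SVP, in electronic energy in the gas phase, moves the barrier, counted from the minimum at the reactant end of the path, by 0.1 kcal/mol, which counts as about the same. For the next level, going from B3LYP-D3(BJ)/def2-SVP to M06-2X/def2-TZVP//B3LYP-D3(BJ)/def2-SVP, in electronic energy in the gas phase, raises the barrier, counted from the minimum at the reactant end of the path, by 4.9 kcal/mol. For the remaining one, going from B3LYP-D3(BJ)/def2-SVP to ωB97M-V/def2-TZVP//B3LYP-D3(BJ)/def2-SVP, in electronic energy in the gas phase, raises the barrier, counted from the minimum at the reactant end of the path, by 1.9 kcal/mol.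

Now the barriers themselves, in the same order of levels: with the saddle point and the minima on both sides kept as optimised at B3LYP-D3(BJ)/def2-SVP, the barrier in electronic energy above the minimum at the reactant end of the path in the gas phase comes to 42.6 kcal/mol at B3LYP-D3(BJ)/def2-SVP, 42.7 kcal/mol at B3LYP/def2-SVP, 47.4 kcal/mol at M06-2X/def2-TZVP and 44.4 kcal/mol at ωB97M-V/def2-TZVP.

Reaction energies get their own paragraph. The geometry's own level yields a reaction energy of -24.1 kcal/mol in electronic energy between the minima at the two ends of the path at B3LYP-D3(BJ)/def2-SVP in the gas phase. The single point in the same basis set comes out with a reaction energy of -23.9 kcal/mol in electronic energy between the minima at the two ends of the path at B3LYP/def2-SVP//B3LYP-D3(BJ)/def2-SVP in the gas phase. Next in line stands a reaction energy of -22.1 kcal/mol in electronic energy between the minima at the two ends of the path at M06-2X/def2-TZVP//B3LYP-D3(BJ)/def2-SVP in the gas phase. The final entry for my notes is a reaction energy of -23.5 kcal/mol in electronic energy between the minima at the two ends of the path at ωB97M-V/def2-TZVP//B3LYP-D3(BJ)/def2-SVP in the gas phase.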